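Which bonds change in `C[C:7](=O)[C@@:2]1(C)[CH:3]=[CH:4][C:8](c2ccc(F)cc2)=[CH:5]1>>C[C:7](=O)[C@H:5]1[C:2](C)=[CH:3][CH:4]=[C:8]1c1ccc(F)cc1`, and what barrier does this step have?

C7-C5 has to be made and C7-C2 has to be broken. The step drawn here, read from left to right, is a [1,5]-sigmatropic shift of an acyl group around a cyclopentadiene ring. The ring of the reactant holds five carbons, in the order C2, C3, C4, C8, C5, and C5 closes back onto C2. C2 is its one saturated carbon and a stereocentre as drawn: it bears a methyl group and the acetyl group, and it has no hydrogen. C7 is the carbonyl carbon of that acetyl group, with its oxygen and its own methyl group. The ring holds two double bonds, C4-C3 and C5-C8, joined through the single bond C8-C4. C3, C4 and C5 bear one hydrogen each, and C8 bears the para-fluorophenyl group. C5 is a ring neighbour of C2 and is the ring carbon that receives C7. The acetyl group stays whole, and C7 changes only its partner in the ring, from C2 to C5. Around the ring, C2-C3 rises to a double bond and C8-C4 rises to a double bond, while C5-C8 drops to a single bond and C4-C3 drops to a single bond. What is new in the product is a saturated C5, a stereocentre as drawn that bears the acetyl group and its hydrogen, and a diene running from C2 through C3 and C4 to C8, with the methyl group on C2 and the para-fluorophenyl group on C8 at its two ends.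

Gas phase, electronic energies, barriers from the reactant at its lowest located minimum; the geometries come from B3LYP-D3(BJ)/def2-SVP. This step's barrier is 25.1 kcal/mol at B3LYP-D3(BJ)/def2-SVP and 28.4 kcal/mol at ωB97M-V/def2-TZVP: it moves by +3.3 kcal/mol. The 60 steps of its class computed alike show +2.2 kcal/mol in the median for that change, eight of ten between 0.0 kcal/mol and +3.2 kcal/mol: this step lies over the upper end of that span. In eight of ten or more of these steps the class's median, added to the barrier at B3LYP-D3(BJ)/def2-SVP, gave the barrier at ωB97M-V/def2-TZVP to within 2.2 kcal/mol: on a next step of the class computed alike allow for that much. For this step too the sum came within the allowance: 27.3 kcal/mol, 1.1 kcal/mol from its barrier at ωB97M-V/def2-TZVP.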